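The bonds that have to be made and broken are read from the labelled reaction `COc1ccc([C:3]#[N+:5][CH2-:8])cc1.N#CC[CH:6]=[CH2:1]>>COc1ccc([C:3]2=[N:5][CH2:8][CH2:1][C@@H:6]2CC#N)cc1`. As drawn, from left to right, this step is a 1,3-dipolar cycloaddition of a nitrile ylide to an alkene. Two new bonds are needed, C3-C6 and C8-C1, both between carbon atoms, and C6-C1 drops to a single bond. Every pair of atoms bonded in the reactants is still bonded in the product, so nothing breaks outright as drawn. The ylide `[CH2-:8][N+:5]#[C:3]c1ccc(OC)cc1` holds a three-atom chain that runs C3, N5, C8. C3 is joined to N5 by a triple bond and N5 to C8 by a single bond; N5 bears a formal positive charge and C8 a formal negative charge. C8 is a methylene end with two hydrogens. C3 carries no hydrogen; its one substituent is an aryl ring, a benzene ring with a methoxy group in the para position relative to C3. The alkene `[CH2:1]=[CH:6]CC#N` has a terminal double bond, C6-C1. C1 is a methylene end with two hydrogens and no substituent. C6 carries one hydrogen and a cyanomethyl group, so a methylene carbon stands between C6 and the cyano group, and the cyano group itself lies outside the set of reacting atoms. The new bonds join the ends of the chain to the ends of the alkene: C3, the end with the aryl ring, goes to C6, the substituted alkene carbon, and C8 goes to C1, joining the two methylene ends. C3 and C8 are linked through N5 and C6 is linked to C1, so a ring closes through C3, N5, C8, C1 and C6. The product `COc1ccc([C:3]2=[N:5][CH2:8][CH2:1][C@@H:6]2CC#N)cc1` is neutral and holds a five-membered ring, a cyclic imine, with the double bond to nitrogen at the carbon that bears the aryl ring. The aryl ring stays on C3 and the cyanomethyl group stays on C6, so these two groups stand on neighbouring ring atoms. C6 is a stereocentre as drawn, bearing the cyanomethyl group, a hydrogen, C1 and C3. C8 and C1 are now two adjacent methylene groups of the ring. A bond's progress is the share made of its change in Wiberg bond order from end to end of the path; the energies, electronic, in the gas phase, at B3LYP-D3(BJ)/def2-SVP, count from the complex of the two partners. This step's barrier is 7.4 kcal/mol and its reaction energy -64.9 kcal/mol. At the saddle point C3-C6 measures 2.42 Å (bond order 0.23) and C8-C1 measures 2.47 Å (bond order 0.25). 25%: so far, on the mean, the two forming bonds have come at the saddle point; over 166 steps of the class, computed alike, the median is 23%, and the middle eight tenths run from 17% to 27%: this step lies inside that span. Of these steps the half with a reaction energy of -61.9 kcal/mol or under has its saddle points at a median of 22%, the other half at 24%: in this class the bonds have come less far at the saddle points of the more downhill steps; this step is of the more downhill half. Taken class by class, 87 classes computed alike: the classes' saddle points lie at a median of 27% in the third with the most downhill median reaction energies (-107.9 kcal/mol to -31.5 kcal/mol), 39% in the middle third, 51% in the third at the uphill end (-9.5 kcal/mol to +39.7 kcal/mol); this step's class, at -61.9 kcal/mol, belongs to the first third; for related steps textbooks know this direction, the more downhill the earlier the saddle point, as the Hammond postulate. In this step's class the bonds have come within 6 points of the class's median in eight of ten or more of the steps: so much to allow for on a next step of the class; less far the more downhill that next step is. At the more reliable ωB97M-V/def2-TZVP the median reaction energy for this step's class would be about -70 kcal/mol in place of -61.9 kcal/mol.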